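What came to the forecaster's mind on seeing `O1c2c([C@H](C)[C@H]1Cc1ccc(OC)cc1)[c:3](c(cc2Cl)CCC)[O-:5].C[CH2:7][Br:1]>>C[CH2:7][O:5][c:3]1c(CCC)cc(Cl)c2c1[C@H](C)[C@H](O2)Cc1ccc(cc1)OC.[Br-:1]`? The forecaster thought of an attack by oxygen on a primary carbon, with bromide leaving on the opposite side. The drawing shows a substitution of halide by an aryloxide. Read the drawing with me. You see O5 with the negative charge on ring carbon C3, and you see Br1 on C7. In the product O5 is bonded to C7, and bromide stands alone.

How hard should that attack be? The forecaster reasoned that the charge on O5 would spread into the ring, so the oxygen should be a softened nucleophile. The forecaster argued that the ring chlorine would add a mild stabilisation. The forecaster judged that the groups on both sides of C3 should hinder the oxygen only a little. The methyl group on C7 should add a small cost too. The forecaster reasoned that the anion would have to give up its favourable binding and some of its delocalisation. It expected a real barrier, larger than for a localised oxygen anion. The forecaster concluded with one figure for that barrier.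

What about the lengths? The forecaster reasoned that bromide would be a good leaving group and the oxygen anion fairly stable. It expected a moderately exothermic reaction and a roughly central transition state. It expected C7-Br1 to be stretched beyond its normal length, and it expected O5-C7 to stand beyond a finished ether bond. The forecaster concluded with one figure for each.

Now to the calculation. The structures and energies are those of OrbMol v2, a neural network potential. Gas-phase free energy (low modes treated after Grimme, at 298 K and 1 atm) is meant, counted from the complex of both partners, unless noted. How high is the climb, then? The computation gives a barrier of 13.2 kcal/mol. The blind guess of 17.0 kcal/mol for the barrier was 3.8 kcal/mol too high. The barrier is that of one initial conformer.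

How far have the bonds changed? GFN2-xTB yielded charges and Wiberg bond orders. The optimised structure carries a bond order of 0.30 for O5-C7 at the transition state, a bond order of 0.52 for C7-Br1 and a bond order of 1.30 for C3-O5. And the charge? The substrate has given up charge at the transition state, and the bromoethane has taken up charge at the saddle point.

Now you can take the lengths, one bond at a time. The bond that breaks is C7-Br1. Here you read C7-Br1 at 1.98 Å in the path's first minimum and then C7-Br1 at 2.44 Å in the transition structure. The forecast of 2.36 Å for C7-Br1 was 0.08 Å too short. The new bond is O5-C7. Set O5-C7 at 1.45 Å at the path's end beside an O5-C7 separation of 2.09 Å in the transition structure. The forecast of 2.02 Å for O5-C7 lay 0.07 Å too short. The potential imitates ωB97M-V with def2-TZVPD.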